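`C([CH:5]=[CH2:6])Oc1[c:1]cc(cn1)O[C@@H]1c2c(OC([C@H]1O)(C)C)ccc(C#N)c2`

Two bonds are at issue in this step, C6-C1 and C6-C5, and the reaction is drawn as `C([CH:5]=[CH2:6])Oc1[c:1]cc(cn1)O[C@@H]1c2c(OC([C@H]1O)(C)C)ccc(C#N)c2>>N#Cc1cc2[C@H]([C@H](O)C(C)(C)Oc2cc1)Oc1cnc2[c:1](c1)[CH2:6][CH:5]CO2`. C6-C1 forms, and C6-C5 becomes single; no bond is drawn as breaking. C1 is the ring carbon that carries the unpaired electron in the reactant, and it stands next to the ring carbon bearing the allyloxy oxygen. C6 is the terminal methylene of the allyl group. C5 is the inner alkene carbon, joined to the methylene group on the oxygen. The product holds a new six-membered ring, made up of five carbons and the ether oxygen. In the product the unpaired electron sits on C5. The part of the molecule with the cyano group and the hydroxyl group is drawn the same on both sides. The drawing shows an attack of an aryl radical on an allyl group that makes a six-membered ring.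

How far apart are C6 and C1 in the transition structure, and what distance does C6-C5 have there? The optimised geometry shows C6-C1 at 2.31 Å at the saddle point, beside a C6-C5 distance of 1.35 Å in the transition state. How do the drawn structures compare? The two alkene carbons of the reactant stand at a C6-C5 distance of 1.32 Å in the path's first minimum. The closed ring has C6-C1 at 1.51 Å at the end of the path, beside a C6-C5 length of 1.48 Å at the product end.

What is the barrier, and where does the step end in energy? For the energies, gas-phase free energy (Grimme's treatment of low modes, at 298 K and 1 atm) is meant, counted from the minimum at the start of the path. The neural network potential OrbMol v2 yielded energies and geometries. This step has a barrier that comes to 6.6 kcal/mol. For the ring closure as a whole, the calculation finds a reaction energy that comes to -37.3 kcal/mol from start to end of the path. The barrier comes from one initial conformer. The potential was trained to match ωB97M-V in def2-TZVPD.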